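`O=[C:9]=[CH:5]Cl.O=[C:6]=[CH:7]Br`

Chlorine sits on C5 of the ketene `O=[C:9]=[CH:5]Cl`, the carbon bonded to the ketene carbon C9, and bromine sits on C7 of the ketene `O=[C:6]=[CH:7]Br`, the carbon bonded to the ketene carbon C6. Each of these two halogen-bearing carbons also carries one hydrogen. The step as drawn is `O=[C:9]=[CH:5]Cl.O=[C:6]=[CH:7]Br>>O=[C:9]1[C@@H:5](Cl)[C:6](=O)[C@H:7]1Br`. As drawn, from left to right, this step is a [2+2] cycloaddition of two ketenes to a cyclobutane-1,3-dione.

Each reactant is an open chain of two cumulated double bonds, one between carbons and one between carbon and oxygen, and these meet at C9 in one molecule and at C6 in the other. The product `O=[C:9]1[C@@H:5](Cl)[C:6](=O)[C@H:7]1Br` is a single molecule with a ring of four carbon atoms. Two bonds form. C5-C6 joins the chlorine-bearing carbon to the ketene carbon of the other molecule, and C9-C7 joins the ketene carbon of the chlorine-bearing molecule to the bromine-bearing carbon. C5-C9 drops to a single bond, and C7-C6 drops to a single bond. The ring runs C9, C5, C6, C7 and back to C9, with the two carbonyl carbons alternating with the two halogen-bearing carbons. C5 and C7 are drawn as stereocentres in the product.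

In this class two molecules become one; each reaction energy is the difference between the separate, relaxed molecules of the two sides: what the product side has, less what the reactant side has; geometries, harmonic frequencies and energies are all computed at B3LYP-D3(BJ)/def2-SVP in the gas phase; free energies are for ideal gases at 298.15 K, each species at 1 atm. In electronic energy the reaction energy is -32.5 kcal/mol, in free energy -16.5 kcal/mol: this step's correction comes to +16.0 kcal/mol. Two molecules end as one, so free motion has turned into vibration: the entropy term alone comes to +13.6 kcal/mol; zero-point energy and thermal enthalpy make up the other +2.4 kcal/mol of the correction. Over all 22,021 computed steps in which two molecules become one, whatever their class, none larger than 28 non-hydrogen atoms, the median correction is +18.1 kcal/mol, four in five from +16.1 kcal/mol to +19.7 kcal/mol; without a class to go by, the estimate is the electronic reaction energy plus 18.1 kcal/mol, give or take 2.0 kcal/mol. That count is mostly of cycloadditions, though, and a whole class of any kind can lie outside its margin, often at about 15 kcal/mol. Set apart as this class, 52 counted steps show a median correction of +16.6 kcal/mol, with +15.8 kcal/mol to +17.3 kcal/mol for four in five; the step told here stands inside that range. For a further step of the class: add 16.6 kcal/mol to its electronic reaction energy to obtain the one in free energy; margin 0.8 kcal/mol, as far as that range reaches from the median; neither margin says how accurate a reaction energy is at this level: each measures the spread of the correction. For this step the count of molecules alone leads to -14.4 kcal/mol, the calculation to -16.5 kcal/mol: a gap of 2.1 kcal/mol, outside the count's margin of 2.0 kcal/mol. By the class's median, -32.5 kcal/mol plus 16.6 kcal/mol, the estimate for this step is -15.9 kcal/mol: a gap of 0.6 kcal/mol to the computed -16.5 kcal/mol, inside the class's margin of 0.8 kcal/mol; here the class's rule comes nearer.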